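Before any number is trusted, what do the drawings say? In `FC(F)(F)O[C:9](=[CH2:6])/[CH:8]=[CH:7]\[CH3:4]` the trifluoromethoxy group sits on C9, through its oxygen. C9 also bears the terminal methylene C6 by a double bond and is singly bonded to C8. C8 and C7 share the second double bond, and C7 carries the methyl carbon C4, from which H4 departs. In `FC(F)(F)O/[C:9]([CH3:6])=[CH:8]/[CH:7]=[CH2:4]` the same hydrogen stands on C6, which has become a methyl group on C9.

What has to change to get from one drawing to the other? H4-C4 breaks and H4-C6 forms. Along the carbon chain, C4-C7 rises to a double bond and C8-C9 rises to a double bond. C7-C8 drops to a single bond, and C9-C6 drops to a single bond. The trifluoromethoxy group stays on C9 throughout; it is a neighbour of the accepting carbon C6 and takes no part in the list of changing bonds.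

How high is the saddle point of this hydrogen shift, and from where is that height counted? The convention comes ahead of any energy: barriers are counted from the reactant at its lowest located minimum; unless something else is named they are given in electronic energy, in the gas phase, at B3LYP-D3(BJ)/def2-SVP. At the level where the geometries were found, the hydrogen transfer has a barrier of 34.5 kcal/mol in electronic energy above the reactant at its lowest located minimum at B3LYP-D3(BJ)/def2-SVP in the gas phase. Where does the product lie? For that question there is a -2.3 kcal/mol reaction energy in electronic energy between the separate, relaxed molecules of the two sides at B3LYP-D3(BJ)/def2-SVP in the gas phase.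

A sceptic then asks what another level says of these same optimised structures. Keeping the basis set and changing the functional, a single-point evaluation yields a barrier of 36.1 kcal/mol in electronic energy above the reactant at its lowest located minimum at ωB97X-D/def2-SVP//B3LYP-D3(BJ)/def2-SVP in the gas phase. As for the difference, going from B3LYP-D3(BJ)/def2-SVP to ωB97X-D/def2-SVP//B3LYP-D3(BJ)/def2-SVP, in electronic energy in the gas phase, raises the barrier, counted from the reactant at its lowest located minimum, by 1.7 kcal/mol. The two sides of the reaction are then separated by a -2.3 kcal/mol reaction energy in electronic energy between the separate, relaxed molecules of the two sides at ωB97X-D/def2-SVP//B3LYP-D3(BJ)/def2-SVP in the gas phase.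

What remains to be asked is the triple-zeta basis set with that second functional. Here the hydrogen shift shows a barrier of 37.2 kcal/mol in electronic energy above the reactant at its lowest located minimum at ωB97X-D/def2-TZVP//B3LYP-D3(BJ)/def2-SVP in the gas phase, and the product side comes with a -3.0 kcal/mol reaction energy in electronic energy between the separate, relaxed molecules of the two sides at ωB97X-D/def2-TZVP//B3LYP-D3(BJ)/def2-SVP in the gas phase. Against the level of the geometries, going from B3LYP-D3(BJ)/def2-SVP to ωB97X-D/def2-TZVP//B3LYP-D3(BJ)/def2-SVP, in electronic energy in the gas phase, raises the barrier, counted from the reactant at its lowest located minimum, by 2.7 kcal/mol.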